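`O=C(C(F)(F)F)[C@H:9]([CH3:8])[O:7][CH:1]=[O:3]`

Look at the carbon labelled C9 in this reaction: `O=C(C(F)(F)F)[C@H:9]([CH3:8])[O:7][CH:1]=[O:3]>>O=C(C(F)(F)F)[CH:9]=[CH2:8].[O:7]=[CH:1][OH:3]`. C9 carries one hydrogen and three groups: the methyl carbon C8, whose hydrogens include H8; the ester oxygen O7; and a ketone carbonyl carbon, which in turn bears a trifluoromethyl group. As drawn, from left to right, this step is an ester pyrolysis (syn elimination of an acid from a carboxylic or carbonic ester).

What do you have on the left? One molecule, an ester of formic acid. Its formyl carbon is C1, which holds one hydrogen, a single bond to O7 and a double bond to O3. So O3 is the carbonyl oxygen of the ester, and O7 links C1 to C9.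

Which bonds must change? Take the hydrogen H8 to begin with. You find it on C8 on the left and on O3 on the right, so the H8-C8 bond breaks and the H8-O3 bond forms. Now look at C9. The C9-O7 bond breaks, and the ester comes off the carbon chain. That makes two bonds that break and one that forms. At the saddle point the reacting atoms H8, O3, C1, O7, C9 and C8 form a ring of six atoms, and the ketone carbonyl is s-cis to the forming C8-C9 double bond.

What is new on the right? You have two molecules. In the first, C8-C9 rises to a double bond, with C8 bearing two hydrogens and C9 bearing one hydrogen and the ketone carbon. The second is formic acid: O7-C1 rises to a double bond, C1-O3 drops to a single bond, and O3 now bears the former H8. As drawn, the ketone carbonyl and the trifluoromethyl group stay untouched.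

Gas phase, electronic energies, barriers from the reactant at its lowest located minimum; the geometries come from B3LYP-D3(BJ)/def2-SVP. At B3LYP/def2-SVP this step's barrier is 49.0 kcal/mol, at B3LYP-D3(BJ)/def2-SVP 48.2 kcal/mol: a move by -0.8 kcal/mol. Of its class 202 steps are computed alike: for them that move has a median of -0.2 kcal/mol, and eight of ten lie between -1.0 kcal/mol and +0.7 kcal/mol: this step lies inside that span. Between B3LYP/def2-SVP and B3LYP-D3(BJ)/def2-SVP the class's median move is small, -0.2 kcal/mol: on a next step of this class computed alike it is the allowance that counts: 0.9 kcal/mol around the barrier at B3LYP/def2-SVP with the median added, as in eight of ten or more of these steps. For this step the sum is 48.8 kcal/mol and the barrier at B3LYP-D3(BJ)/def2-SVP 48.2 kcal/mol: 0.6 kcal/mol apart, within the allowance; with nothing added the two barriers lie 0.8 kcal/mol apart; this step is one of the 202 steps counted.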